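`O=C(C)Nc1[cH:6][c:3](-[c:7]2[c:4](-[c:5]3[c:2](c(cc[cH:10]3)NS(=O)(c3cc(F)ccc3F)=O)[F:1])[n:11]c(C3CCN(C4CC4)CC3)[s:9]2)ccn1`

The part that moves is the C4-C5 bond, the link between the thiazole and the fluorinated phenyl ring of this molecule: `O=C(C)Nc1[cH:6][c:3](-[c:7]2[c:4](-[c:5]3[c:2](c(cc[cH:10]3)NS(=O)(c3cc(F)ccc3F)=O)[F:1])[n:11]c(C3CCN(C4CC4)CC3)[s:9]2)ccn1`. The thiazole also carries a cyclopropyl piperidine on the carbon between N11 and S9, and the phenyl ring carries a sulfonamide on the carbon beside C2. The motion is a rotation around the bond that joins two aromatic rings, through the flat form. Next to the axis, C2 bears a fluorine, C10 bears a hydrogen, C7 bears an aryl ring and N11 is bare. OrbMol v2 (a neural network potential) gave both geometries and energies. At the top C7 faces C10 and N11 faces C2. Only this passage was computed, not the one that brings C7 past C2.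

The forecaster read both flanks of the bond as crowded and began with the edge where H10 swings toward the pyridine ring on C7, a steric contact like that in a crowded terphenyl, with the hydrogen pressing on the ipso carbon and the face of that ring. That ring, the forecaster reasoned, already stood well twisted and could turn further to ease the clash. On the other edge, F1 came up against the lone pair on N11, which the forecaster took for a mainly electrostatic repulsion, modest but real in the gas phase. Conjugation between the rings seemed to give back only a little at planarity, offsetting just part of the penalty. Angle splaying and pyridine rotation promised further relief, and the forecaster settled on a moderate barrier rather than a large one. For the start, the forecaster pictured a clearly twisted geometry, with the neighbouring pyridine outweighing conjugation, and set aside the sulfonamide beside F1 as too remote to matter much.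

The twist about C4-C5 is about 65° at the outset, 3° at the top and about 55° at the finish. For the twist at the start the guess came to 50°, about 15° too narrow. On the edge where C7 faces C10, the closest contact at the top is C3···H10 at 2.35 Å, and at the top, where N11 meets C2, N11···F1 is down to 2.59 Å. C3-C7 turns as well on the way, and C4-C5 stays at 1.48 Å throughout. The angle N11-C4-C5 passes from 119° at the outset to 119° at the top and to 118° at the finish. Barriers start from the first minimum, as gas-phase electronic energy, unless noted. The calculation yields a barrier of 8.9 kcal/mol in electronic energy. The barrier belongs to one starting conformer. The forecast of 4.8 kcal/mol for the barrier in electronic energy ended up 4.1 kcal/mol too low. Adding thermal terms yields 8.5 kcal/mol as the free energy of activation at 298 K (low modes after Grimme). The second minimum sits 2.6 kcal/mol above the first in electronic energy, and the free energy of the step at 298 K comes to 1.9 kcal/mol. That leaves a barrier of 6.3 kcal/mol in electronic energy for the way back. The potential aims to copy ωB97M-V/def2-TZVPD.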